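In the reaction `C[C:7](=[O:1])[SiH2:8]c1ccccc1Cl>>C[C:7][O:1][SiH2:8]c1ccccc1Cl`, the reacting atoms are C7, O1 and Si8, and the groups on them can be read off the left-hand structure. C7 is a carbonyl carbon: it carries a methyl group, a double bond to O1 and a single bond to Si8. O1 is bound to C7 alone. Si8 carries two hydrogens and a chlorophenyl group, and its fourth bond goes to C7. In that aryl group the chlorine stands in the ortho position, on the ring carbon next to the one bound to Si8. The step drawn here, read from left to right, is a 1,2-shift of silicon from carbon to oxygen in an acylsilane.

Three bonds change, all of them among these three atoms. Si8-O1 forms, a bond absent from the reactant. Si8-C7 breaks. C7-O1 drops to a single bond. The methyl group stays on C7, and the two hydrogens and the chlorophenyl group stay on Si8. The chlorine and the ring atoms take part in none of the bond changes. Both structures are neutral as drawn, and both contain the same atoms. What is new in the product is the silicon-oxygen bond: O1 now bears two single bonds, one to C7 and one to Si8. C7 is left with two bonds as drawn, to the methyl group and to O1, which makes it a carbene carbon. Si8 keeps four bonds, with O1 now in the place of C7.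

Gas phase, electronic energies, barriers from the reactant at its lowest located minimum; the geometries come from B3LYP-D3(BJ)/def2-SVP. This step's barrier reads 38.0 kcal/mol at B3LYP-D3(BJ)/def2-SVP and 34.5 kcal/mol at B3LYP-D3(BJ)/def2-TZVP, a move by -3.5 kcal/mol. Its class, 77 steps computed alike, has a median of -3.6 kcal/mol for that change, with eight of ten from -4.1 kcal/mol to -3.2 kcal/mol: this step lies inside that span. In eight of ten or more of these steps the class's median, added to the barrier at B3LYP-D3(BJ)/def2-SVP, gave the barrier at B3LYP-D3(BJ)/def2-TZVP to within 0.5 kcal/mol: on a next step of the class computed alike allow for that much. For this step the sum is 34.4 kcal/mol and the barrier at B3LYP-D3(BJ)/def2-TZVP 34.5 kcal/mol: 0.1 kcal/mol apart, within the allowance; with nothing added the two barriers lie 3.5 kcal/mol apart; this step is one of the 77 steps counted.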